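`[CH2:8]1[N:1]([CH2:6][CH2:5][N:3]([CH2:9]C2CCCCC2)[CH2:7]1)[c:4]1oc2c(cc(cc2[N+]([O-])=O)C(F)(F)F)c([cH:2]1)=O`

A cyclohexylmethyl group hangs from N3 through C9. Across the ring, N1 is bonded to C4, a carbon of a fused pyranone. C4 also carries C2 and the ring oxygen, and the benzene half of that system bears a trifluoromethyl group and a nitro group. I draw it.

`[CH2:8]1[N:1]([CH2:6][CH2:5][N:3]([CH2:9]C2CCCCC2)[CH2:7]1)[c:4]1oc2c(cc(cc2[N+]([O-])=O)C(F)(F)F)c([cH:2]1)=O`

No bond forms or breaks: this is a piperazine ring passing out of its chair. I trace that ring: N1, C6, C5, N3, C7, C8, then back to N1. Both energies and geometries are those of OrbMol v2, a neural network potential. Now I ask my questions. Where does C9 sit on N3 at the start? What shape does the ring reach? How deep does it pucker along the way? Does the C4-N1 bond stay untwisted at the top of the climb? C9 on N3 is equatorial in the starting chair. From the chair the ring passes to a twist-boat. The ring's puckering amplitude goes from 0.56 Å in the chair to 0.64 Å in the transition structure and to 0.78 Å in the twist-boat. The twist about C4-N1 (zero when flat) measures about 0° at the saddle. The potential mimics ωB97M-V in def2-TZVPD. What does the climb cost me, and where does it end? Gas-phase electronic energy is meant, counted from the starting minimum. I find a 6.4 kcal/mol barrier. The barrier is that of one starting conformer. The end lies 1.7 kcal/mol above the start. The twist-boat then faces a barrier of 4.7 kcal/mol for the way back. This is the first leg of a ring inversion; the way on to the other chair was not computed.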